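`[CH2:1]=[N+:5]=[N-:4].C[C:3]([N+](=O)[O-])=[CH2:9]>>C[C@@:3]1([N+](=O)[O-])[N:4]=[N:5][CH2:1][CH2:9]1`

`[CH2:1]=[N+:5]=[N-:4].CC(=O)N[C:3](C)=[CH2:9]>>CC(=O)N[C@:3]1(C)[N:4]=[N:5][CH2:1][CH2:9]1`

Read from left to right, both reactions drawn here are of one class: each is a 1,3-dipolar cycloaddition of a diazo compound to an alkene.

Both reactions start from the same diazo compound, diazomethane: its methylene carbon C1 is doubly bonded to N5, which carries the positive formal charge, and N5 is doubly bonded to the terminal N4, which carries the negative formal charge. The alkene skeleton is also shared: a terminal methylene carbon, C9, is doubly bonded to C3, and C3 carries a methyl group. In the nitro member and the acetamido member alike, two bonds form, C1-C9 and N4-C3, and none breaks. As drawn, C1-N5 and C9-C3 each drop to a single bond. The one changed group stands on C3 itself, an atom that gains a bond: the nitro member has a nitro group there, and the acetamido member has an acetamido group, attached through its amide nitrogen. None of the atoms of this group belongs to the new ring. Each product is a five-membered ring of C3, N4, N5, C1 and C9, with a double bond between the adjacent atoms N4 and N5 and with C1 and C9 as methylene units. In each product, C3 carries the methyl group and the group of its member, and it bears no hydrogen.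

Every barrier below is computed at B3LYP-D3(BJ)/def2-SVP in the gas phase; both kinds of energy rest on the geometries computed at B3LYP-D3(BJ)/def2-SVP, and the harmonic frequencies are computed there too; no lower barrier is named where the two lie within 1.0 kcal/mol; either member's barrier starts from the separated molecules; 298.15 K and 1 atm, ideal gas, are the conditions of the free energies; at the saddle point the two molecules move as one: of two molecules' translation and rotation only one molecule's is left, and the free energy counts that loss where the electronic energy does not. The barriers in electronic energy are 5.6 kcal/mol for the nitro member and 12.4 kcal/mol for the acetamido member, a gap of 6.8 kcal/mol with the nitro member as the lower. The nitro member's barrier stands at 19.3 kcal/mol and the acetamido member's at 26.8 kcal/mol in free energy: the two lie 7.5 kcal/mol apart, and the nitro member has the lower barrier. The change from electronic energy to free energy moves the nitro member's barrier by +13.7 kcal/mol and the acetamido member's by +14.4 kcal/mol; with its sign, as the acetamido member's barrier less the nitro member's, the gap reads +6.8 kcal/mol and then +7.5 kcal/mol: a move of 0.7 kcal/mol. Taking the counted pairs of the class together, 124 pairs of 143 reactions, barriers move by 13.7 kcal/mol in the median, gaps by 0.5 kcal/mol, each taken without its sign; in eight of ten pairs the gap moves by 1.0 kcal/mol at most; counted over the 103 pairs whose gap is called in electronic energy: the same order in free energy in 100, the other order in none, too close to call in 3; this pair is one of those counted. As for a further pair of this class, take the gap in electronic energy as the estimate of the gap in free energy, usually to within 1.0 kcal/mol; the barriers themselves move at least twice as far: 13.7 kcal/mol in the median against 0.5 kcal/mol; these numbers leave aside how near the harmonic treatment comes to the truth. The gap of this pair moves by 0.7 kcal/mol, which lies within the 1.0 kcal/mol that covers eight cases of ten; the pair's order holds: the nitro member has the lower barrier in electronic energy and in free energy.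

How often such an estimate holds was counted on some computed cases of the class; for further cases it may hold less often.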